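We begin at the reactant end of the path, where each bond stands as the left side of the scheme draws it: `[CH2:7]=[S+:8][O-:5].CCC(=O)/[CH:3]=[CH:4]\C>>CCC(=O)[C@@H:3]1[CH2:7][S:8][O:5][C@@H:4]1C`.

As drawn, from left to right, this step is a 1,3-dipolar cycloaddition of a sulfine (a thiocarbonyl oxide) to an alkene.

On the left, C7 is a methylene end, doubly bonded to S8. S8 carries the positive formal charge and O5 carries the negative one. C7, S8 and O5 make a chain of three atoms, and the two ends of that chain are the atoms that take up the new bonds. In the other partner, C3 and C4 share a double bond; C3 bears the propanoyl group and C4 bears a methyl group.

On the right, C7 is bonded to C3 and O5 is bonded to C4, so a ring of five atoms has closed: C3, C7, S8, O5 and C4. S8 and O5 carry no formal charge there. Two bonds form, C7-C3 and O5-C4. C7-S8 drops to a single bond, and C3-C4 drops to a single bond.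

The drawing tells us which bonds change. It leaves open where the pass lies, what its height is, and in what sequence C7-C3 and O5-C4 come.

To talk about this we need two conventions. In what follows, energies are given in electronic energy at B3LYP-D3(BJ)/def2-SVP in the gas phase, unless something else is named, and a barrier is counted from the complex of the two partners. In the same way, by bond order is meant the Wiberg bond order in the IAO basis, by charge the IAO charge.

Now we look at the pairs C7 with C3 and O5 with C4. At 2% of the stretch of the path in which the bonds change the electronic energy at B3LYP-D3(BJ)/def2-SVP in the gas phase is 4.2 kcal/mol above the complex of the two partners, with C7-C3 at 2.84 Å (bond order 0.04), O5-C4 at 2.52 Å (0.07).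

Where does the transition state lie? The transition state comes at 45% of the stretch of the path in which the bonds change. Judged by how far the bond changes have come, the transition state is early. At this transition state the reacting atoms form a ring of five atoms, in the endo arrangement with propanoyl as the reference group, and the carbonyl group on C3 is s-cis.

How high does the pass stand? The calculation finds a barrier in electronic energy above the complex of the two partners at B3LYP-D3(BJ)/def2-SVP in the gas phase that comes to 13.6 kcal/mol. Beside it we set a barrier in electronic energy above the complex of the two partners at ωB97M-V/def2-TZVP//B3LYP-D3(BJ)/def2-SVP in the gas phase that comes to 21.0 kcal/mol.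

Which of the two new bonds has come further at the transition state? O5-C4 and C7-C3 are about equally far along at the transition state.

Do they change together or one after the other? Along the path O5-C4 and C7-C3 change together.

At what point of the stretch is each of them halfway? C7-C3 reaches half of its change at 56% of the stretch of the path in which the bonds change, and O5-C4 reaches half of its change at 54% of that stretch. The path has a single stage.

We stay with C7-C3 and O5-C4 and go on along the stretch. At 98% of the stretch of the path in which the bonds change the electronic energy at B3LYP-D3(BJ)/def2-SVP in the gas phase is 27.4 kcal/mol below the complex of the two partners, with C7-C3 at 1.65 Å (bond order 0.94), O5-C4 at 1.51 Å (0.90).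

The point at 98% of that stretch is not the path's end: its energy stands 9.1 kcal/mol above the minimum at the product end of the path. The calculation gives a -36.5 kcal/mol reaction energy in electronic energy between the minima at the two ends of the path at B3LYP-D3(BJ)/def2-SVP in the gas phase. The def2-SVP basis is too small for the bonds of oxidised sulfur. With the geometries unchanged, a better level, ωB97M-V/def2-TZVP, gives this step a reaction energy of -31.6 kcal/mol.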